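On seeing the two structures, the forecaster thought of a dipolar cycloaddition that would close the ring in a single act. Let us put the pieces on the board so that we share the names: partner A is `[CH:3]#[N+:9][NH-:2]`, which bears N2, C3 and N9, and partner B is `C/[CH:5]=[CH:6]\C#N`, which bears C5 and C6. Drawn out, C3 is the terminal carbon of the three-atom unit, N9 its middle atom with the formal positive charge, and N2 the terminal nitrogen with the formal negative charge. On the alkene, C5 carries the methyl group and C6 carries the cyano group. C3-C5 forms and N2-C6 forms, and the product `C[C@H]1C=NN[C@H]1C#N` is a five-membered ring.

Now the reasoning toward the barrier. The forecaster reasoned that the cyano group should pull down the empty frontier orbital of the alkene. It reasoned that the filled orbital of the three-atom unit would then find a small gap to it, so the climb from the complex should be that of an activated cycloaddition. The methyl group on C5 was thought to add only a little drag at the carbon-carbon end.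

Then the lengths. The forecaster argued that polarized partners should give two forming bonds of unequal length at the saddle point. It reasoned that the cyano group would draw density out of the alkene and that C5 would be left the better acceptor for the terminal carbon. The carbon-carbon contact was therefore expected to be the tighter one, and the nitrogen-carbon contact was expected to stay noticeably longer.

Finally the look of the saddle point. The forecaster judged that the unequal pair of contacts and their still stretched lengths should place the transition state in the central region of the path.

We turn to the calculation, geometry at the outset. At the carbon end, the optimised saddle point has C3-C5 at 2.21 Å at the transition state. The forecast of 2.20 Å for C3-C5 came out 0.01 Å too short, which counts as a hit. At the nitrogen end we find N2-C6 at 2.50 Å. On this second contact, the forecast of 2.45 Å for N2-C6 came out 0.05 Å too short, which counts as a hit. For scale, the finished ring has C3-C5 at 1.52 Å at the product end of the path and N2-C6 at 1.48 Å.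

How is the motion over the saddle shared out? The structure carries a single imaginary frequency of 387i cm-1, and of the stretching of the two forming bonds in the imaginary mode, C3-C5 makes up 75%.

Next we ask how much bonding is there already, and a word on terms is due: by bond order is meant the Wiberg bond order in the IAO basis, by charge the IAO charge, at B3LYP-D3(BJ)/def2-SVP. The analysis gives a C3-C5 bond order of 0.31 at the transition state and an N2-C6 bond order of 0.19. The alkene bond stands at a C5-C6 bond order of 1.55. Counting both new bonds, the two forming bonds have made 25% of their change in bond order on average. Regarding where on the path the saddle sits, the blind forecast that the transition state would be central does not hold: the transition state is early.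

What about the frontier orbitals and the flow of charge? Between the two partners, the gap from the HOMO of partner A to the LUMO of partner B at B3LYP-D3(BJ)/def2-SVP, 5.1 eV, is smaller than the gap from the HOMO of partner B to the LUMO of partner A at B3LYP-D3(BJ)/def2-SVP, 6.9 eV. At the saddle point partner A has given up 0.11 e of charge at the transition state.

That leaves the energies, and we fix the convention before writing any of them down: energies are given in electronic energy at ωB97M-V/def2-TZVP//B3LYP-D3(BJ)/def2-SVP in the gas phase, unless something else is named, and a barrier is counted from the complex of the two partners. Across the whole step we get a reaction energy of -57.2 kcal/mol in electronic energy between the minima at the two ends of the path at ωB97M-V/def2-TZVP//B3LYP-D3(BJ)/def2-SVP in the gas phase. For the climb itself the calculation finds a barrier in electronic energy above the complex of the two partners at ωB97M-V/def2-TZVP//B3LYP-D3(BJ)/def2-SVP in the gas phase that comes to 11.7 kcal/mol. Here the blind forecast of 11.0 kcal/mol for the barrier in electronic energy above the complex of the two partners at ωB97M-V/def2-TZVP//B3LYP-D3(BJ)/def2-SVP in the gas phase came out 0.7 kcal/mol too low, which counts as a hit.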